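`COC(OC)[N+:2]([B-:7](Cl)(Cl)[CH2:6][CH:3]=[CH2:4])=[CH2:8]`

The ring to watch has six atoms: C8, N2, B7, C6, C3 and C4, and its two ends, C4 and C8, are unbonded in the reactant. The step as drawn: `COC(OC)[N+:2]([B-:7](Cl)(Cl)[CH2:6][CH:3]=[CH2:4])=[CH2:8]>>COC(OC)[N:2]([B:7](Cl)Cl)[CH2:8][CH2:4][CH:3]=[CH2:6]`. As drawn, from left to right, this step is a transfer of the allyl group from boron to the imine carbon within the adduct of an allylborane with an imine, over a ring of six, giving an aminoborane.

Reading the drawing: C4-C8 forms and C6-B7 breaks. To keep the valences right, C3-C6 rises to a double bond, while C4-C3 and N2-C8 each drop to a single bond. What sits on the ring? N2 carries a carbon with two methoxy groups, and B7 carries two chlorines. N2 has a formal plus and B7 a formal minus in the reactant; the product has neither. C8 and C4 are both methylene ends. Open questions: how long are the two key bonds at the saddle point, how far has each come, which one moves sooner, and how much climb does all this take?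

Geometry, then. The optimised structure has a chair ring, with C4-C8 at 2.09 Å and C6-B7 at 1.74 Å at the transition state. For comparison, the ends of the path have C6-B7 measuring 1.64 Å at the reactant end of the path and C4-C8 measuring 1.54 Å at the product end of the path.

Now progress. Charges are IAO charges and bond orders are Wiberg bond orders in the IAO basis. C4-C8 stands at 40% of its change in bond order at the transition state, and C6-B7 stands at 20% of its change in bond order. Which bond moves sooner? Along the path C4-C8 changes before C6-B7. Which of the two carries the motion across the saddle point? The calculation finds a single imaginary frequency of 279i cm-1, and C4-C8 makes up 90% of the stretching of the two forming and breaking bonds in the imaginary mode.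

What about the remaining ring bonds? The saddle point carries a C3-C6 bond order of 1.23 at the transition state, a C4-C3 bond order of 1.50 and an N2-C8 bond order of 1.39. B7-N2 is drawn single on both sides, and it stands at a B7-N2 bond order of 0.90.

Does charge shift on the two carbons being joined? C8 shows a charge of -0.03 e on C8 at the reactant end of the path, then a charge of -0.08 e on C8 at the transition state. Its partner shows a charge of -0.33 e on C4 at the reactant end of the path, then a charge of -0.30 e on C4 at the transition state.

Where does the saddle point lie between reactant and product? The saddle point is early, and the path has a single stage.

Time for energies. The level is B3LYP-D3(BJ)/def2-SVP in the gas phase, the energies are given in electronic energy and a barrier is counted from the minimum at the reactant end of the path, unless something else is named. How high is the climb? On the geometries optimised at B3LYP-D3(BJ)/def2-SVP, the saddle point's and those of the minima on both sides, the barrier in electronic energy above the minimum at the reactant end of the path in the gas phase comes to 3.1 kcal/mol at B3LYP-D3(BJ)/def2-SVP, 2.9 kcal/mol at B3LYP/6-31G(d), 2.0 kcal/mol at PBE0-D3(BJ)/def2-TZVP and 4.3 kcal/mol at ωB97X-D/def2-SVP.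

Where does the step end? The computed profile closes with a reaction energy of -22.6 kcal/mol between the minima at the two ends of the path, in electronic energy at B3LYP-D3(BJ)/def2-SVP in the gas phase.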